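Exam question: for the step `Cl[C:5]#[N+:3][N-:8]c1ccccc1.c1csc([CH:2]=[O:6])c1>>Cl[C:5]1=[N:3][N:8](c2ccccc2)[C@@H:2](c2cccs2)[O:6]1`, which bonds have to be made and broken, and what does each side of the step hold?

Two bonds have to be made, C5-O6 and N8-C2; C5-N3, a triple bond as drawn, has to become a double bond, and O6-C2 drops to a single bond. As drawn, from left to right, this step is a 1,3-dipolar cycloaddition of a nitrile imine to a carbonyl group. No pair of bonded atoms comes apart anywhere in the drawing, and the answer lies in those changes of bond multiplicity. The left side holds two separate molecules. One is an open chain, neutral overall, with a formal positive charge on N3 and a formal negative charge on N8; its C5 end bears a chlorine atom and its N8 end bears a phenyl ring. The other is an aldehyde, in which C2 is the carbonyl carbon and O6 the carbonyl oxygen. C2 bears one hydrogen and a thiophene ring, attached through the ring carbon next to sulfur. The right side holds one molecule, built on a ring of five atoms that runs C5, N3, N8, C2, O6 and is closed by the two new bonds. Both formal charges are gone on this side, and C5-N3 is the one double bond of the new ring. The chlorine atom now stands on a ring carbon that also carries O6. C2 is a stereocentre on the right, and the drawing gives it one configuration.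

For both reaction energies the reactant side's energy is taken off the product side's: a difference between the separate, relaxed molecules of the two sides; the class is one in which two molecules become one; energies, geometries and harmonic frequencies alike come from B3LYP-D3(BJ)/def2-SVP, gas phase; free energies are for ideal gases at 298.15 K, each species at 1 atm. For this step the calculation gives a reaction energy of -50.2 kcal/mol in electronic energy and of -32.5 kcal/mol in free energy: its correction is +17.7 kcal/mol. The entropy term alone comes to +14.6 kcal/mol: the product is one molecule where two moved and turned freely, and that motion is now vibration; the remaining +3.1 kcal/mol of the correction comes from zero-point energy and thermal enthalpy. Over 22,021 computed steps of every class in which two molecules become one (up to 28 non-hydrogen atoms), the corrections centre on a median of +18.1 kcal/mol, with four in five between +16.1 kcal/mol and +19.7 kcal/mol; without a class to go by, the estimate is the electronic reaction energy plus 18.1 kcal/mol, give or take 2.0 kcal/mol. That margin comes from the classes counted, most of them cycloadditions, and does not hold for every class: many steps that join two molecules add only about 15 kcal/mol. Set apart as this class, 67 counted steps show a median correction of +19.0 kcal/mol, with +17.7 kcal/mol to +20.1 kcal/mol for four in five; this step's own correction lies at the lower end of that range. The class's rule gives a further step's reaction energy in free energy as its electronic reaction energy plus 19.0 kcal/mol, give or take 1.3 kcal/mol, as far as that range reaches from the median; it is the correction's spread that the margin measures: how accurate the reaction energy is at this level is another matter. For this step the coarser estimate is -32.1 kcal/mol, the computed value -32.5 kcal/mol: 0.4 kcal/mol away, inside the coarser rule's margin of 2.0 kcal/mol. By the class's median, -50.2 kcal/mol plus 19.0 kcal/mol, the estimate for this step is -31.2 kcal/mol: a gap of 1.3 kcal/mol to the computed -32.5 kcal/mol, inside the class's margin of 1.3 kcal/mol; on this step the rule by the count of molecules is the closer of the two.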